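What is "the barrier" of the step below, and how does that number move with the kind of energy and the level of theory?

In the reactant `C/[N:4]=[C:9](\C)[O:5][C:7](=O)c1ccc(F)cc1`, N4 carries a methyl group and a double bond to C9. C9 carries another methyl group and O5, and O5 links C9 to C7. C7 is a carbonyl carbon that bears the fluorophenyl ring, with the fluorine para to the point of attachment. In the product `C[N:4]([C:9](C)=[O:5])[C:7](=O)c1ccc(F)cc1`, N4 carries the same methyl group and is bonded to both C9 and C7, and O5 is the carbonyl oxygen on C9. Reading the two side by side, N4-C7 forms and O5-C7 breaks, so the fluorobenzoyl group passes from O5 to N4. C9-O5 rises to a double bond, and C9-N4 drops to a single bond.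

The step drawn here, read from left to right, is a Mumm rearrangement.

How high is the saddle point on this path? How does that height shift from one kind of energy to the next? What do other levels give on the same geometries, and where does the step end?

What follows is electronic energy at ωB97M-V/def2-TZVP on geometries from B3LYP-D3(BJ)/def2-SVP in the gas phase wherever nothing else is named, with each barrier counted from the reactant at its lowest located minimum. The bare electronic energy comes first, and here the calculation finds a barrier of 22.5 kcal/mol in electronic energy above the reactant at its lowest located minimum at ωB97M-V/def2-TZVP//B3LYP-D3(BJ)/def2-SVP in the gas phase.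

Zero-point energy is the next term to enter. With it, the step has a barrier of 21.2 kcal/mol in electronic energy with zero-point energy above the reactant at its lowest located minimum at ωB97M-V/def2-TZVP//B3LYP-D3(BJ)/def2-SVP in the gas phase. Going from electronic energy to electronic energy with zero-point energy at B3LYP-D3(BJ)/def2-SVP in the gas phase lowers the barrier, counted from the reactant at its lowest located minimum, by 1.3 kcal/mol.

The enthalpy of activation is the difference in enthalpy between the transition state and the reactant. For this step it comes to a barrier of 21.2 kcal/mol in enthalpy above the reactant at its lowest located minimum at ωB97M-V/def2-TZVP//B3LYP-D3(BJ)/def2-SVP in the gas phase. Going from electronic energy to enthalpy at B3LYP-D3(BJ)/def2-SVP in the gas phase lowers the barrier, counted from the reactant at its lowest located minimum, by 1.3 kcal/mol.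

Free energy is next, with every mode treated as harmonic. The path then shows a barrier of 21.4 kcal/mol in free energy (harmonic, 1 atm) above the reactant at its lowest located minimum at ωB97M-V/def2-TZVP//B3LYP-D3(BJ)/def2-SVP in the gas phase. The low modes can be handled another way, and the step then has a barrier of 21.3 kcal/mol in free energy (low modes after Grimme, 1 atm) above the reactant at its lowest located minimum at ωB97M-V/def2-TZVP//B3LYP-D3(BJ)/def2-SVP in the gas phase. The standard state is the last setting on this scale. With harmonic modes, the path shows a barrier of 21.4 kcal/mol in free energy (harmonic, 1 M) above the reactant at its lowest located minimum at ωB97M-V/def2-TZVP//B3LYP-D3(BJ)/def2-SVP in the gas phase. With the Grimme treatment, the step has a barrier of 21.3 kcal/mol in free energy (low modes after Grimme, 1 M) above the reactant at its lowest located minimum at ωB97M-V/def2-TZVP//B3LYP-D3(BJ)/def2-SVP in the gas phase.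

So far the level has stayed put. Now the structures stay as they are, and the level used for the electronic energy is varied. With the saddle point and the minima on both sides kept as optimised at B3LYP-D3(BJ)/def2-SVP, the barrier in electronic energy above the reactant at its lowest located minimum in the gas phase comes to 21.5 kcal/mol at B3LYP-D3(BJ)/def2-SVP, 24.8 kcal/mol at M06-2X/6-311+G(d,p), 20.3 kcal/mol at PBE0-D3(BJ)/def2-TZVP, 22.3 kcal/mol at ωB97X-D/def2-TZVP and 22.5 kcal/mol at ωB97M-V/def2-TZVP. Each level can also be set against the one that produced the geometries. First, in electronic energy in the gas phase, the change from B3LYP-D3(BJ)/def2-SVP to M06-2X/6-311+G(d,p)//B3LYP-D3(BJ)/def2-SVP raises the barrier, counted from the reactant at its lowest located minimum, by 3.3 kcal/mol. Next, in electronic energy in the gas phase, the change from B3LYP-D3(BJ)/def2-SVP to PBE0-D3(BJ)/def2-TZVP//B3LYP-D3(BJ)/def2-SVP lowers the barrier, counted from the reactant at its lowest located minimum, by 1.2 kcal/mol. Last, in electronic energy in the gas phase, the change from B3LYP-D3(BJ)/def2-SVP to ωB97X-D/def2-TZVP//B3LYP-D3(BJ)/def2-SVP moves the barrier, counted from the reactant at its lowest located minimum, by 0.8 kcal/mol, which counts as about the same.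

The remaining question is where the step ends. The step has a reaction energy of -16.4 kcal/mol in electronic energy between the minima at the two ends of the path at B3LYP-D3(BJ)/def2-SVP in the gas phase. It also has a reaction energy of -15.0 kcal/mol in electronic energy between the minima at the two ends of the path at ωB97M-V/def2-TZVP//B3LYP-D3(BJ)/def2-SVP in the gas phase.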